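`COC(=O)OC/[C:8]([CH2:5]OC(=O)OC)=[O+:9]/[O-:7]>>COC(=O)OC/[C:8](=[CH:5]/OC(=O)OC)[O:9][OH:7]`

`CC(=O)OCC/[C:8]([CH2:5]COC(C)=O)=[O+:9]/[O-:7]>>CC(=O)OCC/[C:8](=[CH:5]/COC(C)=O)[O:9][OH:7]`

As drawn, from left to right, either reaction is a 1,4-shift of a hydrogen from the syn alkyl group of a carbonyl oxide to its end oxygen.

In both reactions the reacting core is the same: a carbonyl oxide in which C8 is double-bonded to O9, O9 carries the formal positive charge and the end oxygen O7 carries the formal negative charge. C8 bears two alkyl arms, and within each molecule the two arms are identical as drawn. In the arm that reacts, C5 is bonded directly to C8 and holds two hydrogens, one of them H5. The H5-C5 bond breaks and the H5-O7 bond forms. C5-C8 rises to a double bond and C8-O9 drops to a single bond. The formal charges on O9 and O7 are absent from the drawn products. The one group that is changed sits on C5, the atom that gives up H5. In the methoxycarbonyloxy member, drawn first, C5 carries the methoxycarbonyloxy group through an oxygen atom, which stands directly on the reacting carbon. In the acetoxymethyl member, C5 carries the acetoxymethyl group through its methylene carbon, with that one carbon between C5 and the ester oxygen. The second arm on C8 has the member's group on its methylene carbon, and none of its bonds changes. Each product is a vinyl hydroperoxide: O9 links C8 to O7, O7 holds the former H5, and C5 keeps its group and one hydrogen.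

A barrier means, for both members, the height above the reactant at its lowest located minimum; at 1.0 kcal/mol or less a gap counts as too close to call; the kind of energy and the medium stay the same throughout: electronic energy, in the gas phase; one set of geometries, from B3LYP-D3(BJ)/def2-SVP, serves both levels.

At B3LYP-D3(BJ)/def2-SVP, the methoxycarbonyloxy member has a barrier of 25.7 kcal/mol and the acetoxymethyl member one of 17.3 kcal/mol: the acetoxymethyl member has the lower barrier, by 8.4 kcal/mol.

At B3LYP-D3(BJ)/def2-TZVP the calculation gives 25.6 kcal/mol for the methoxycarbonyloxy member and 18.4 kcal/mol for the acetoxymethyl member; the acetoxymethyl member's is the lower by 7.2 kcal/mol.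

Between B3LYP-D3(BJ)/def2-SVP and B3LYP-D3(BJ)/def2-TZVP the two barriers move by -0.1 kcal/mol (the methoxycarbonyloxy member) and +1.1 kcal/mol (the acetoxymethyl member); the acetoxymethyl member's barrier less the methoxycarbonyloxy member's makes a gap of -8.4 kcal/mol before the change and of -7.2 kcal/mol after, a move of 1.2 kcal/mol.

Across 82 counted pairs of 38 reactions in this class, barriers move by 1.4 kcal/mol in the median, gaps by 0.4 kcal/mol, each taken without its sign; in eight of ten pairs the gap moves by 0.9 kcal/mol at most; among the 54 pairs with a called gap at B3LYP-D3(BJ)/def2-SVP the order is the same at B3LYP-D3(BJ)/def2-TZVP for 51, the other way round for none and too close to call for 3; this pair is one of those counted.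

Turning to a further pair of the class, the estimate of the gap at B3LYP-D3(BJ)/def2-TZVP is the gap at B3LYP-D3(BJ)/def2-SVP, to within 0.9 kcal/mol in eight cases of ten; against a gap's 0.4 kcal/mol, a barrier's own median move is 1.4 kcal/mol: twice as much or more; these numbers leave aside how near either level comes to the truth.

This pair's gap moves by 1.2 kcal/mol, beyond the allowance of 0.9 kcal/mol; the acetoxymethyl member has the lower barrier at B3LYP-D3(BJ)/def2-SVP and at B3LYP-D3(BJ)/def2-TZVP alike: the order holds.

How often such an estimate holds was counted on some computed cases of the class; for further cases it may hold less often.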